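What has to happen for `C[C:3](/[CH:9]=[N:7]/c1cccc(C#N)c1)=[N+:6]=[N-:4]>>C[c:3]1[cH:9][n:7](-c2cccc(C#N)c2)[n:4][n:6]1` to go, and how far does the barrier of that step differ from one setting to the next?

Start with the bonds. One bond has to be made from scratch, N7-N4, and no bond has to be broken outright. The other changes are changes of bond order: C9-C3 gains double-bond character, and N7-C9 and C3-N6 each drop to a single bond. N6-N4 is the last bond to watch, and it can be drawn as a double bond on both sides of the arrow.

Now read the reactant atom by atom. C3 carries the methyl group and is the carbon of the diazo group, so it is joined to N6, and N6 is joined to the end nitrogen, N4. C3 is also joined to C9, the carbon of the imine, which carries one hydrogen and a double bond to N7. N7 carries the benzene ring, and the cyano group stands meta to N7 on that ring. This gives an open chain of five atoms: N4, N6, C3, C9, N7. A bond between the two ends of that chain closes a ring, and that bond is N7-N4.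

Count the bonds at N7 in the drawing. In the reactant it has two to C9 and one to the benzene ring. In the product it has three single bonds, to C9, to the benzene ring and to N4. In the drawn reactant N6 bears a formal plus charge and N4 a formal minus charge, and the product bears no formal charge at all. Every atom of the reactant stays in the product, so the two are isomers. The product is a triazole, a five-membered ring of two carbons and three nitrogens, with the methyl group on C3, a hydrogen on C9 and the benzene ring on N7.

Each number in a solvent rests on single points at the gas-phase geometries, in electronic energy at B3LYP-D3(BJ)/def2-SVP, and is set against the gas phase; the barrier is counted from the minimum at the reactant end of the path; up to 0.5 kcal/mol counts as about the same. The calculation finds a barrier of 7.0 kcal/mol in the gas phase for this ring closure. The conductor-like model raises the barrier by 0.8 kcal/mol in acetonitrile and raises it by 0.5 kcal/mol in toluene: the second counts as about the same as in the gas phase. SMD raises the barrier by 0.2 kcal/mol in acetonitrile and lowers it by 0.2 kcal/mol in toluene: both count as about the same as in the gas phase. The cyano group has no bond among those that change in this step. For toluene SMD leaves the barrier 0.7 kcal/mol below the conductor-like model's, the larger of the two gaps between the models. Charges are IAO charges. The labelled atoms are the five of the chain as drawn, the diazo atoms C3, N6 and N4 and the imine atoms C9 and N7, and the bonds that change at them are N7-N4, C9-C3, N7-C9, C3-N6 and N6-N4. The labelled atoms bear 0.25 e less charge, whatever its sign, at the transition state than at the reactant end of the path. In every 100 steps computed alike whose labelled atoms bear over 0.10 e less charge, signs aside, at the transition state, acetonitrile in the conductor-like model lowers the barrier in 31, raises it in 34 and leaves it about the same in 35: this step belongs to the 34 with the higher barrier; in SMD acetonitrile leaves this step's barrier about the same.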